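At the reactant end of the path, before any bond has started to change, one molecule stands alone. The step as drawn is `C[C@H]1[C@H](C=O)[C@@H:4]2[CH:9]=[N:1][C@@:8]1(C)[N:5]=[N:3]2>>C[C@H]1[C@H](C=O)[CH:4]=[CH:9][N:1]=[C:8]1C.[N:3]#[N:5]`. The step drawn here, read from left to right, is a retro-Diels-Alder loss of dinitrogen from the bicyclic adduct of an azine and an alkene.

The reactant has two bridgehead carbons, C4 and C8, and three bridges of two atoms each run between them. One bridge is the pair C9 and N1, joined by a carbon-nitrogen double bond, with C9 attached to C4 and N1 attached to C8. A second bridge is the pair N3 and N5, joined by a nitrogen-nitrogen double bond, with N3 attached to C4 and N5 attached to C8. The remaining bridge holds two saturated ring carbons: the one attached to C4 bears a formyl group, and the one attached to C8 bears a methyl group. Any two bridges close a six-membered ring through C4 and C8, so the reactant holds three such rings.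

The two bridgeheads differ in what they carry. C4 bears one hydrogen and stands next to the carbon with the formyl group. C8 bears a methyl group and stands next to the carbon with the other methyl group. C9 bears one hydrogen, and N1, N3 and N5 bear none.

Two bonds break in this step, C8-N5 and N3-C4, and each of them is drawn as a single bond from a bridgehead carbon to the nitrogen bridge. No bond between previously unconnected atoms forms. Once both are gone, the pair N3 and N5 leaves as the separate molecule dinitrogen. N5-N3 rises to a triple bond.

The atoms left behind make up a single six-membered ring, which runs N1, C8, the methyl-bearing carbon, the formyl-bearing carbon, C4 and C9. Within it, C8-N1 rises to a double bond, C9-N1 drops to a single bond, and C4-C9 rises to a double bond. The chain C8, N1, C9, C4 thus reads double, single, double. C4 and C8 each end with three neighbours in place of four. The formyl group and both methyl groups stay on the carbons that bore them, and the two saturated ring carbons remain drawn as stereocentres.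

At B3LYP-D3(BJ)/def2-SVP in the gas phase: electronic energies, counted from the minimum at the reactant end of the path; a bond's progress is the share made of its change in Wiberg bond order between the path's two ends. 6.4 kcal/mol up to the saddle point, -34.7 kcal/mol from end to end of the path. At the saddle point C8-N5 measures 1.79 Å (bond order 0.58) and N3-C4 measures 1.84 Å (bond order 0.58). On the mean the two breaking bonds have come 37% of their way at the saddle point; the 376 steps of its class computed alike show a median of 39%, eight of ten between 36% and 42%: this step lies at the lower edge of that span, within a point of its end. Of these steps the half with a reaction energy of -35.3 kcal/mol or under has its saddle points at a median of 38%, the other half at 39%: within a point of each other: in this class the two halves do not part; this step is of the less downhill half. Beside two other classes computed alike, from the most downhill on, each with its median reaction energy and the median of how far the bonds have come at its saddle points: this step's own class, 376 steps: -35.3 kcal/mol, 39%; 32 steps of the kind a cycloreversion of a primary ozonide to a carbonyl oxide and a carbonyl compound: -10.1 kcal/mol, 54%; 35 steps of the kind a 1,3-dipolar cycloaddition of a nitrone to a carbonyl group: -6.6 kcal/mol, 47%. Within 3 points of the median of this step's class: there lie eight of ten or more of its steps, and so much a next step of the class has to allow for. At ωB97M-V/def2-TZVP the median reaction energy for the cycloreversion of a primary ozonide to a carbonyl oxide and a carbonyl compound would be about -4 kcal/mol in place of -10.1 kcal/mol. At ωB97M-V/def2-TZVP the median reaction energy for the 1,3-dipolar cycloaddition of a nitrone to a carbonyl group would be about -14 kcal/mol in place of -6.6 kcal/mol.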